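We start with what the board shows: `C[C:7]1(C)[CH2:4][N:9](c2ccc(C(F)(F)F)cc2)[C:6]1=O>>C[C:7](C)=[CH2:4].O=[C:6]=[N:9]c1ccc(C(F)(F)F)cc1`. Two bonds have to break, C7-C6 and C4-N9. The atoms of C7-C4 stay joined and that bond rises to a double bond, and the same goes for N9-C6.

The step drawn here, read from left to right, is a [2+2] cycloreversion of a beta-lactam to an alkene and an isocyanate.

Now let us look at what sits on these atoms. The reactant is a four-membered ring. C7 carries two methyl groups, C4 is a methylene carbon, and C6 is the carbonyl carbon. N9 carries a phenyl ring with a trifluoromethyl group para to the nitrogen. We write the open questions beside the drawing. Do C7-C6 and C4-N9 give way in one stage or in two? Which of them changes first? Where do the electrons of the breaking bonds go? How high is the pass, and where does the step end?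

We begin with the ring itself. The optimised ring has C7-C6 measuring 1.55 Å at the reactant end of the path and C4-N9 measuring 1.47 Å. The saddle point shows 1.90 Å for C7-C6 and 2.25 Å for C4-N9 at the transition state. To follow each bond we need a yardstick: by bond order is meant the Wiberg bond order in the IAO basis, by charge the IAO charge, at B3LYP-D3(BJ)/def2-SVP.

As for the sequence, along the path C4-N9 changes before C7-C6. Along the path the bonds change in one stage, with a synchronicity of 0.78 at the transition state. At the saddle point, the bond order of C4-N9 at the transition state, 0.20, is smaller than that of C7-C6, 0.45. How far has each of them come? C4-N9 has made 80% of its change in bond order at the transition state, and C7-C6 has made 51% of its change in bond order. And what about the two bonds that stay? The calculation finds a C7-C4 bond order of 1.36 and an N9-C6 bond order of 1.48. Where does this point lie between reactant and products? The two breaking bonds have made 65% of their change in bond order on average, and the transition state is late.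

Next we turn to the electrons, and we follow the two ends of C4-N9. N9 bears a charge of -0.16 e on N9 at the reactant end of the path and then a charge of -0.40 e on N9 at the transition state. C4 bears a charge of -0.14 e on C4 at the reactant end of the path and then a charge of -0.08 e on C4 at the transition state.

That leaves the energy. What follows is electronic energy at ωB97M-V/def2-TZVP on geometries from B3LYP-D3(BJ)/def2-SVP in the gas phase, with each barrier counted from the reactant at its lowest located minimum, wherever nothing else is named. The pass comes out as a 60.0 kcal/mol barrier at ωB97M-V/def2-TZVP//B3LYP-D3(BJ)/def2-SVP in the gas phase, in electronic energy, above the reactant at its lowest located minimum. Where does the step end? It closes with a reaction energy of 19.9 kcal/mol at ωB97M-V/def2-TZVP//B3LYP-D3(BJ)/def2-SVP in the gas phase, in electronic energy, between the separate, relaxed molecules of the two sides.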